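Ring to watch in `CC(=O)N[c:8]1o[cH:6][cH:3][cH:4]1.COC(=O)OC[CH:2]=[O:9]>>COC(=O)OC[C@@H:2]1[C@@:8]2(NC(C)=O)O[C@H:6]([CH:3]=[CH:4]2)[O:9]1`: at the saddle point the reacting atoms C8, C4, C3, C6, O9 and C2 form a ring of six atoms, and the transition state is endo. The step drawn here, read from left to right, is a hetero-Diels-Alder reaction of a diene with a heterodienophile.

Reading the drawing: in `CC(=O)N[c:8]1[cH:4][cH:3][cH:6]o1`, C8 and C6 are the two ring carbons next to the ring oxygen, and C8 carries the nitrogen of the acetylamino group. In `COC(=O)OC[CH:2]=[O:9]`, C2 and O9 are the aldehyde carbon and its oxygen. Two bonds form: C8-C2 forms and C6-O9 forms. C2-O9 drops to a single bond, C8-C4 and C3-C6 drop to single bonds, and C4-C3 rises to a double bond.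

The saddle point and the minima on both sides were optimised at B3LYP-D3(BJ)/def2-SVP, and every other level here is a single point on those geometries. Open questions: how high is the climb to the saddle point, and what does each level give for it? What sign does the reaction energy carry at each level?

Here the level is B3LYP-D3(BJ)/def2-SVP in the gas phase, energies are told in electronic energy and a barrier is measured from the separated molecules, save where something else is named. The calculation gives an 18.2 kcal/mol barrier at B3LYP-D3(BJ)/def2-SVP in the gas phase, in electronic energy, above the separated molecules. For the whole step it has a reaction energy of 0.4 kcal/mol at B3LYP-D3(BJ)/def2-SVP in the gas phase, in electronic energy, between the separate, relaxed molecules of the two sides.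

Now one functional with three basis sets: M06-2X/6-31G(d), M06-2X/6-311+G(d,p), M06-2X/def2-TZVP. Take them in that order.

Opening the series is a 17.5 kcal/mol barrier at M06-2X/6-31G(d)//B3LYP-D3(BJ)/def2-SVP in the gas phase, in electronic energy, above the separated molecules. Beside it stands a reaction energy of -6.7 kcal/mol at M06-2X/6-31G(d)//B3LYP-D3(BJ)/def2-SVP in the gas phase, in electronic energy, between the separate, relaxed molecules of the two sides. Going from B3LYP-D3(BJ)/def2-SVP to M06-2X/6-31G(d)//B3LYP-D3(BJ)/def2-SVP, in electronic energy in the gas phase, moves the barrier, counted from the separated molecules, by 0.7 kcal/mol: the two values count as about the same.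

The second entry is a 20.8 kcal/mol barrier at M06-2X/6-311+G(d,p)//B3LYP-D3(BJ)/def2-SVP in the gas phase, in electronic energy, above the separated molecules. With it comes a reaction energy of -2.4 kcal/mol at M06-2X/6-311+G(d,p)//B3LYP-D3(BJ)/def2-SVP in the gas phase, in electronic energy, between the separate, relaxed molecules of the two sides. Going from B3LYP-D3(BJ)/def2-SVP to M06-2X/6-311+G(d,p)//B3LYP-D3(BJ)/def2-SVP, in electronic energy in the gas phase, raises the barrier, counted from the separated molecules, by 2.6 kcal/mol.

The third entry is a 23.0 kcal/mol barrier at M06-2X/def2-TZVP//B3LYP-D3(BJ)/def2-SVP in the gas phase, in electronic energy, above the separated molecules. Its partner is a reaction energy of -0.3 kcal/mol at M06-2X/def2-TZVP//B3LYP-D3(BJ)/def2-SVP in the gas phase, in electronic energy, between the separate, relaxed molecules of the two sides. Going from B3LYP-D3(BJ)/def2-SVP to M06-2X/def2-TZVP//B3LYP-D3(BJ)/def2-SVP, in electronic energy in the gas phase, raises the barrier, counted from the separated molecules, by 4.8 kcal/mol.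

That leaves ωB97X-D/def2-SVP and ωB97M-V/def2-TZVP.

The calculation puts a 19.8 kcal/mol barrier at ωB97X-D/def2-SVP//B3LYP-D3(BJ)/def2-SVP in the gas phase, in electronic energy, above the separated molecules on the saddle point. The step itself carries a reaction energy of -3.7 kcal/mol at ωB97X-D/def2-SVP//B3LYP-D3(BJ)/def2-SVP in the gas phase, in electronic energy, between the separate, relaxed molecules of the two sides. Going from B3LYP-D3(BJ)/def2-SVP to ωB97X-D/def2-SVP//B3LYP-D3(BJ)/def2-SVP, in electronic energy in the gas phase, raises the barrier, counted from the separated molecules, by 1.6 kcal/mol.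

Last on my list is a 21.3 kcal/mol barrier at ωB97M-V/def2-TZVP//B3LYP-D3(BJ)/def2-SVP in the gas phase, in electronic energy, above the separated molecules. The step there has a reaction energy of -2.9 kcal/mol at ωB97M-V/def2-TZVP//B3LYP-D3(BJ)/def2-SVP in the gas phase, in electronic energy, between the separate, relaxed molecules of the two sides. Going from B3LYP-D3(BJ)/def2-SVP to ωB97M-V/def2-TZVP//B3LYP-D3(BJ)/def2-SVP, in electronic energy in the gas phase, raises the barrier, counted from the separated molecules, by 3.1 kcal/mol.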